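What barrier does the step `[CH2:2]([O:9]/[C:6](=[CH:7]/Cc1ccccc1)C1C(C(C)(C(=O)C(C)(C=1O)C)C)=O)[CH:5]=[CH2:8]>>c1ccc(C[C@@H:7]([C:6](=[O:9])C2=C(O)C(C)(C(=O)C(C2=O)(C)C)C)[CH2:8][CH:5]=[CH2:2])cc1` have, and what lengths do C8-C7 and C2-O9 have at its transition state?

Seeing these structures, the forecaster reasoned that the enol-dione ring on C6 should be electron-poor. It reasoned that such a ring should weaken the allylic carbon-oxygen bond. The forecaster argued that the ring should also stabilise oxygen-centred charge in a polarised transition state. The ring hydroxyl group might give further help to O9 as charge gathers there. The forecaster expected the benzyl group on C7 to add a small cost to bond formation. It judged the terminal methylene C8 to leave the approach open. The forecaster concluded that these effects should bring the barrier somewhat below that of the parent reaction. For the transition state the forecaster expected bond breaking to run ahead of bond making. C2-O9 should be stretched beyond its length in the parent because of the ring on C6, and C8-C7 should remain long.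

In kind, the step is a Claisen shift of an allyl enol ether.

In the reactant C6 carries O9 and a double bond to C7, and O9 holds the allyl chain through C2. Reading across to the product, C8-C7 forms and C2-O9 breaks. C6-C7 falls to a single bond and O9-C6 rises to a double bond. C5-C2 rises to a double bond and C8-C5 turns into a single bond.

OrbMol v2 (a neural network potential) yielded the energies and coordinates. Barriers count from the minimum on the reactant side, in gas-phase electronic energy, except where stated.

The step has a reaction energy of -22.8 kcal/mol between the two end minima. It faces a barrier that comes to 27.8 kcal/mol. The blind guess of 25.5 kcal/mol for the barrier was 2.3 kcal/mol too low. The barrier belongs to one starting conformer.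

Next comes the transition state itself. GFN2-xTB supplied the Wiberg bond orders. For the two bonds drawn as changing, the saddle point has a bond order of 0.46 for C2-O9 at the transition state and a bond order of 0.31 for C8-C7. Around C6 the calculation gives a bond order of 1.28 for O9-C6 and a bond order of 1.43 for C6-C7. Around C5 the same structure has a bond order of 1.36 for C5-C2 and a bond order of 1.56 for C8-C5.

Now the lengths, beginning with the bond that breaks. The reactant has C2-O9 at 1.44 Å at the path's start. The computed saddle point has a C2-O9 length of 1.89 Å in the transition state. The forecast of 2.05 Å for C2-O9 lay 0.16 Å too long.

The new bond remains. The product has a C8-C7 distance of 1.55 Å at the product end. The saddle point shows C8-C7 at 2.28 Å at the transition state. The guess of 2.35 Å for C8-C7 turned out 0.07 Å too long. The potential stands in for ωB97M-V/def2-TZVPD. To agree with DFT on similar steps, the energy of the saddle point was lowered by three tenths of a kcal/mol.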